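The groups at the reacting atoms can be read straight off the drawing: `Clc1cccc([C:7]2=[CH:6][CH2:9][C:3](=[O:4])[CH2:1]2)c1>>[O+:4]#[C-:3].Clc1cccc([C:7]([CH:6]=[CH2:9])=[CH2:1])c1`. The step drawn here, read from left to right, is a cheletropic loss of carbon monoxide from a cyclic ketone to a diene.

The reactant, `[O:4]=[C:3]1[CH2:9][CH:6]=[C:7](c2cccc(Cl)c2)[CH2:1]1`, is a five-membered ring that holds one ketone and one carbon-carbon double bond. C3 is the carbonyl carbon and O4 its oxygen. On either side of C3 stands a methylene group, C1 on one side and C9 on the other. C1 is joined to C7 and C9 is joined to C6, and C6 and C7 are the two alkene carbons of the ring. C6 bears one hydrogen. C7 bears the aryl group, a benzene ring with a chlorine meta to the point of attachment. No bond of that aryl ring changes in this step, and no hydrogen changes its carbon.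

Two bonds break, C9-C3 and C1-C3, and these are the two ring bonds that hold the carbonyl carbon. C3 and O4 leave as carbon monoxide, `[C-:3]#[O+:4]`, where the double bond of the ketone is drawn as a triple bond, with a formal negative charge on C3 and a formal positive charge on O4. The other four ring atoms make up the open chain of the diene `[CH2:9]=[CH:6][C:7](=[CH2:1])c1cccc(Cl)c1`. C9-C6 rises to a double bond, C7-C1 rises to a double bond, and C6-C7 drops to a single bond. C1 and C9 are now methylene ends, and C7 bears the aryl group on an inner carbon of the chain.

The geometries come from B3LYP-D3(BJ)/def2-SVP; the barriers, electronic energies in the gas phase, count from the reactant at its lowest located minimum. The barrier of this step: 54.6 kcal/mol at B3LYP-D3(BJ)/def2-SVP; 50.6 kcal/mol at B3LYP-D3(BJ)/def2-TZVP; the move, -4.0 kcal/mol. Its class, 378 steps computed alike, has a median of -3.5 kcal/mol for that change, with eight of ten from -4.0 kcal/mol to -2.7 kcal/mol: this step lies at the lower edge of that span. Add the class's median to a barrier at B3LYP-D3(BJ)/def2-SVP: in eight of ten or more of these steps the sum lay within 0.8 kcal/mol of the barrier at B3LYP-D3(BJ)/def2-TZVP; on a next step of the class allow for as much. Tried on this step: 51.1 kcal/mol expected, 50.6 kcal/mol found at B3LYP-D3(BJ)/def2-TZVP: off by 0.5 kcal/mol, inside the allowance.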